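How high is the barrier of this step, when one saddle point can be quoted with so many different numbers?

Start with the structures as drawn: `C[C:3](=[CH2:8])/[CH:4]=[CH:5]/C.CC(=O)[C:6]#[CH:1]>>CC(=O)[C:6]1=[CH:1][CH2:8][C:3](C)=[CH:4][C@@H:5]1C`. On the diene `[CH2:8]=[C:3](C)/[CH:4]=[CH:5]/C`, C3 carries a methyl group, C5 carries another, and C8 is a methylene end. On the alkyne `[CH:1]#[C:6]C(C)=O`, C6 carries the acetyl group and C1 carries a hydrogen. Two bonds form, C8-C1 and C5-C6. C8-C3 drops to a single bond, C4-C5 drops to a single bond, and C3-C4 rises to a double bond. The triple bond C1-C6 is drawn double in the product `CC(=O)C1=CCC(C)=C[C@@H]1C`, which has a six-membered ring.

As drawn, from left to right, this step is a Diels-Alder reaction with an alkyne as the dienophile.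

Turning an acyl group about its bond to the alkyne carbon can give more than one saddle point, and only one of them is given here, so its barrier is not shown to be the lowest; in a check of twelve reactions of ester and ketone alkynes (b3lyp-d3bj with def2-svp, three starts each, one group turned) two or three were found, the next about as high as the lowest on ten.

From the structures one would expect a good match of the two partners. The forecaster reasoned that the acetyl group would pull electron density out of the triple bond. It reasoned that the two methyl groups would push density into the diene, and that this pairing should lower the barrier. Against this, joining the methyl-bearing C5 to the acetyl-bearing C6 should cost energy. The methyl group on C5 was mistakenly thought to force the diene into its reactive form at some cost; on the E double bond it points outward, and neither forces nor hinders that form. The forecaster expected a barrier somewhat above that of an activated pair free of this assumed hindrance. The forecaster reasoned that trading pi bonds for two new sigma bonds would make the step strongly downhill. An alkyne should release more here than an alkene would, with a conjugated ketone in the product ring. Groups on the ring were thought to take some of that back.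

Now to the numbers. Unless something else is named, barriers are counted from the separated molecules and given in electronic energy, in the gas phase, at ωB97M-V/def2-TZVP//B3LYP-D3(BJ)/def2-SVP. The calculation gives a barrier of 17.1 kcal/mol above the separated molecules, in electronic energy at ωB97M-V/def2-TZVP//B3LYP-D3(BJ)/def2-SVP in the gas phase. On the height of this climb, the blind forecast of 21.0 kcal/mol for the barrier in electronic energy above the separated molecules at ωB97M-V/def2-TZVP//B3LYP-D3(BJ)/def2-SVP in the gas phase lies 3.9 kcal/mol over the calculated value.

Take the kinds of energy one at a time, beginning from that bare electronic value. Next comes a barrier of 18.0 kcal/mol above the separated molecules, in electronic energy with zero-point energy at ωB97M-V/def2-TZVP//B3LYP-D3(BJ)/def2-SVP in the gas phase. The enthalpy of activation is the heat content of the saddle point minus that of the starting molecules, with vibrational and thermal energy and the pressure-volume term included. Its count stands at a barrier of 17.6 kcal/mol above the separated molecules, in enthalpy at ωB97M-V/def2-TZVP//B3LYP-D3(BJ)/def2-SVP in the gas phase. The step to free energy brings a barrier of 30.1 kcal/mol above the separated molecules, in free energy (harmonic, 1 atm) at ωB97M-V/def2-TZVP//B3LYP-D3(BJ)/def2-SVP in the gas phase. The barrier, counted from the separated molecules, rises by 13.0 kcal/mol when free energy (harmonic, 1 atm) takes the place of electronic energy at B3LYP-D3(BJ)/def2-SVP in the gas phase. A different treatment of the low modes brings a barrier of 31.2 kcal/mol above the separated molecules, in free energy (low modes after Grimme, 1 atm) at ωB97M-V/def2-TZVP//B3LYP-D3(BJ)/def2-SVP in the gas phase. A different standard state brings a barrier of 28.2 kcal/mol above the separated molecules, in free energy (harmonic, 1 M) at ωB97M-V/def2-TZVP//B3LYP-D3(BJ)/def2-SVP in the gas phase. With both choices made, the climb stands at a barrier of 29.3 kcal/mol above the separated molecules, in free energy (low modes after Grimme, 1 M) at ωB97M-V/def2-TZVP//B3LYP-D3(BJ)/def2-SVP in the gas phase.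

So far the count has started from the separated molecules. The minimum at the reactant end of the path is the other starting point. From there the climb comes to a barrier of 19.5 kcal/mol above the complex of the two partners, in electronic energy at ωB97M-V/def2-TZVP//B3LYP-D3(BJ)/def2-SVP in the gas phase. The same minimum also yields a barrier of 22.0 kcal/mol above the complex of the two partners, in free energy (harmonic, 1 M) at ωB97M-V/def2-TZVP//B3LYP-D3(BJ)/def2-SVP in the gas phase. How far apart do the two zeros lie? Counted from the complex of the two partners the barrier in electronic energy at B3LYP-D3(BJ)/def2-SVP in the gas phase is 3.7 kcal/mol higher than counted from the separated molecules. The depth of the complex is no sharp number here: in a double-zeta basis close partners borrow each other's basis functions, and that lowers both the complex and the transition state by a few kcal/mol against the separated molecules.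

Last, where does the step lead? The path has a reaction energy that comes to -64.8 kcal/mol between the minima at the two ends of the path, in electronic energy at ωB97M-V/def2-TZVP//B3LYP-D3(BJ)/def2-SVP in the gas phase. The geometry level shows a reaction energy that comes to -66.0 kcal/mol between the minima at the two ends of the path, in electronic energy at B3LYP-D3(BJ)/def2-SVP in the gas phase. The two sides have a reaction energy that comes to -67.2 kcal/mol between the separate, relaxed molecules of the two sides, in electronic energy at ωB97M-V/def2-TZVP//B3LYP-D3(BJ)/def2-SVP in the gas phase. The blind forecast of -56.0 kcal/mol for the reaction energy in electronic energy between the separate, relaxed molecules of the two sides at ωB97M-V/def2-TZVP//B3LYP-D3(BJ)/def2-SVP in the gas phase lies 11.2 kcal/mol over the calculated value.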